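`C[N+:1](=[CH2:5])[N-:9]C(=O)C(F)(F)F.CNC(=O)[CH:8]=[CH2:2]`

Let us stand at the board and read the drawing. N1 carries a positive formal charge, a methyl group and the methylene end C5. Its neighbour N9 carries a negative formal charge and the trifluoroacetyl group. On the other molecule, C2 is a bare methylene end, and C8 bears the methylcarbamoyl group. We write the whole thing out as `C[N+:1](=[CH2:5])[N-:9]C(=O)C(F)(F)F.CNC(=O)[CH:8]=[CH2:2]>>CNC(=O)[C@@H:8]1[N:9](C(=O)C(F)(F)F)[N:1](C)[CH2:5][CH2:2]1`.

The step drawn here, read from left to right, is a 1,3-dipolar cycloaddition of an azomethine imine to an alkene.

We see that C5-C2 forms and that N9-C8 forms. C5-N1 drops to a single bond, and C2-C8 drops to a single bond. The drawn product holds a five-membered ring.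

How high should the climb be? The forecaster reasoned that the trifluoroacetyl group delocalises the negative charge on N9 and tempers the dipole. It reasoned that the amide on C8 activates the alkene less strongly than an ester would. The unsubstituted methylene at C5 should ease the approach of the two ends. And what about the energy of the whole change? The forecaster thought that a charge-separated dipole and an alkene end as a neutral saturated ring. It reasoned that this change should be exothermic, and it thought that the trifluoroacetyl group would reduce the release somewhat.

Now we need energies. The level is ωB97M-V/def2-TZVP//B3LYP-D3(BJ)/def2-SVP in the gas phase, the energies are given in electronic energy and a barrier is counted from the separated molecules, unless something else is named. The transition state we have in front of us is endo, and the amide carbonyl group on C8 is s-cis to the reacting C2-C8 double bond. The calculation gives a barrier of 5.6 kcal/mol at ωB97M-V/def2-TZVP//B3LYP-D3(BJ)/def2-SVP in the gas phase, in electronic energy, above the separated molecules. On the height of this saddle point, the blind forecast of 11.0 kcal/mol for the barrier in electronic energy above the separated molecules at ωB97M-V/def2-TZVP//B3LYP-D3(BJ)/def2-SVP in the gas phase was 5.4 kcal/mol too high.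

Let us walk from this bare number through the other kinds of energy. The first rung brings a barrier of 7.4 kcal/mol at ωB97M-V/def2-TZVP//B3LYP-D3(BJ)/def2-SVP in the gas phase, in electronic energy with zero-point energy, above the separated molecules. The enthalpy of activation is the heat content of the saddle point minus that of the separated molecules, with zero-point and thermal energy included. On that rung we find a barrier of 6.7 kcal/mol at ωB97M-V/def2-TZVP//B3LYP-D3(BJ)/def2-SVP in the gas phase, in enthalpy, above the separated molecules. The next rung carries a barrier of 22.1 kcal/mol at ωB97M-V/def2-TZVP//B3LYP-D3(BJ)/def2-SVP in the gas phase, in free energy (harmonic, 1 atm), above the separated molecules. Giving the low modes their own treatment leads to a barrier of 22.2 kcal/mol at ωB97M-V/def2-TZVP//B3LYP-D3(BJ)/def2-SVP in the gas phase, in free energy (low modes after Grimme, 1 atm), above the separated molecules. Changing the standard state brings us to a barrier of 20.2 kcal/mol at ωB97M-V/def2-TZVP//B3LYP-D3(BJ)/def2-SVP in the gas phase, in free energy (harmonic, 1 M), above the separated molecules. Both changes at once leave us with a barrier of 20.3 kcal/mol at ωB97M-V/def2-TZVP//B3LYP-D3(BJ)/def2-SVP in the gas phase, in free energy (low modes after Grimme, 1 M), above the separated molecules.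

Where does the step lead? It yields a reaction energy of -51.4 kcal/mol at ωB97M-V/def2-TZVP//B3LYP-D3(BJ)/def2-SVP in the gas phase, in electronic energy, between the separate, relaxed molecules of the two sides. The blind forecast of -33.0 kcal/mol for the reaction energy in electronic energy between the separate, relaxed molecules of the two sides at ωB97M-V/def2-TZVP//B3LYP-D3(BJ)/def2-SVP in the gas phase was 18.4 kcal/mol too high. The path spans a reaction energy of -34.0 kcal/mol at ωB97M-V/def2-TZVP//B3LYP-D3(BJ)/def2-SVP in the gas phase, in electronic energy, between the minima at the two ends of the path. The same path carries a reaction energy of -30.2 kcal/mol at B3LYP-D3(BJ)/def2-SVP in the gas phase, in electronic energy, between the minima at the two ends of the path.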